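`CC(=O)OC[C:6](=[O:4])[CH:1]=[C:5]=[O:2].[CH:10]#[CH:8]>>CC(=O)OC[c:6]1[o:4][cH:10][cH:8][c:5](=[O:2])[cH:1]1`

`Fc1c(F)c(F)c([C:6]([CH:1]=[C:5]=[O:2])=[O:4])c(F)c1F.[CH:10]#[CH:8]>>Fc1c(F)c(F)c(-[c:6]2[cH:1][c:5](=[O:2])[cH:8][cH:10][o:4]2)c(F)c1F`

As drawn, from left to right, either reaction is a [4+2] cycloaddition of an alpha-oxoketene with an alkyne to a 4H-pyran-4-one.

One change separates the two drawings: the group on C6. The acetoxymethyl member has a methylene carbon on C6, and that carbon carries an acetate through its ester oxygen. The pentafluorophenyl member has a benzene ring on C6, joined through one ring carbon, with fluorine on each of the other five ring carbons.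

The rest of the oxoketene is the same in both. O4 is the ketone oxygen, double-bonded to C6. C6 is singly bonded to C1, a carbon with one hydrogen. C1 is double-bonded to C5, and C5 is double-bonded to O2, which makes up the ketene end. The partner in both reactions is acetylene, with C10 triple-bonded to C8 and one hydrogen on each carbon.

Two bonds form: O4-C10 and C5-C8. No bond breaks outright. O4-C6 drops to a single bond, C1-C5 drops to a single bond, and C6-C1 rises to a double bond. C10-C8 ends as a double bond.

The varied group sits on C6, which is in neither new bond. C6 is bonded directly to O4, and O4 takes the new bond to C10.

Each product holds a six-membered ring. Going round it: O4, C10, C8, C5, C1, C6. O2 is the carbonyl oxygen on C5, and the varied group is the substituent on C6, next to the ring oxygen.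

One set of geometries, from B3LYP-D3(BJ)/def2-SVP, serves both levels; either member's barrier starts from the separated molecules; electronic energy and the gas phase apply to every barrier here; no lower barrier is named where the two lie within 1.0 kcal/mol.

The barriers at M06-2X/def2-TZVP are 23.5 kcal/mol for the acetoxymethyl member and 22.4 kcal/mol for the pentafluorophenyl member; the gap is 1.1 kcal/mol, and the lower barrier is the pentafluorophenyl member's.

The acetoxymethyl member's barrier stands at 22.5 kcal/mol and the pentafluorophenyl member's at 21.7 kcal/mol at ωB97M-V/def2-TZVP: the two lie 0.8 kcal/mol apart, too close to call.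

Going from M06-2X/def2-TZVP to ωB97M-V/def2-TZVP, the barrier of the acetoxymethyl member moves by -1.0 kcal/mol, that of the pentafluorophenyl member by -0.7 kcal/mol: the gap (the pentafluorophenyl member's barrier less the acetoxymethyl member's) goes from -1.1 kcal/mol to -0.8 kcal/mol and so moves by 0.3 kcal/mol.

For the 333 pairs counted in this class, which 229 reactions make up, the median size of a barrier's move is 0.9 kcal/mol, that of a gap's move 0.3 kcal/mol; 0.5 kcal/mol or less is the move of eight gaps in ten; 231 of the pairs have a gap that is called at M06-2X/def2-TZVP: at ωB97M-V/def2-TZVP the order is kept in 212 of these, turned round in none and too close to call in 19; the count takes in this pair too.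

Where a further pair of the class comes in, what the gap is at M06-2X/def2-TZVP serves as the estimate at ωB97M-V/def2-TZVP, and eight of ten stay within 0.5 kcal/mol of that; a barrier by itself moves by 0.9 kcal/mol in the median, at least twice as far as a gap (0.3 kcal/mol); none of these numbers says how accurate either level is.

For this pair the gap's move is 0.3 kcal/mol: within the 0.5 kcal/mol that covers eight cases of ten; the pentafluorophenyl member has the lower barrier at M06-2X/def2-TZVP; at ωB97M-V/def2-TZVP the two are too close to call.

How often such an estimate holds was counted on some computed cases of the class; for further cases it may hold less often.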